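On the left of `Fc1ccc([C:9]#[N+:3][CH2-:4])cc1.CS[C:1]#[CH:5]>>CS[C:1]1=[CH:5][C:9](c2ccc(F)cc2)=[N:3][CH2:4]1`, C9 carries a fluorophenyl ring and is triple-bonded to N3, which bears the formal positive charge; N3 is joined to C4, a methylene end with the formal negative charge. In the other partner, C1 carries a methylthio group through its sulfur, and C5 is the terminal alkyne carbon with its hydrogen. The step drawn here, read from left to right, is a 1,3-dipolar cycloaddition of a nitrile ylide to an alkyne. Two bonds form, C9-C5 and C4-C1. The product holds a five-membered ring of C1, C5, C9, N3 and C4, with the fluorophenyl ring still on C9 and the sulfur group still on C1. The saddle point of this step and the minima on both sides were optimised at B3LYP-D3(BJ)/def2-SVP, and every other level in this paragraph is a single point on those structures. How high is the barrier at the level of the optimisation? What do the other levels give for this saddle point, and what for the reaction energy? As a convention for what comes next, unless something else is named, barriers are counted from the separated molecules and given in electronic energy, in the gas phase, at B3LYP-D3(BJ)/def2-SVP. For the step itself, the calculation arrives at a barrier that comes to 2.3 kcal/mol above the separated molecules, in electronic energy at B3LYP-D3(BJ)/def2-SVP in the gas phase. The two sides of the reaction are separated by a reaction energy of -97.3 kcal/mol between the separate, relaxed molecules of the two sides, in electronic energy at B3LYP-D3(BJ)/def2-SVP in the gas phase.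

Single points at B3LYP/6-31G(d) come next. These structures yield a barrier that comes to 6.8 kcal/mol above the separated molecules, in electronic energy at B3LYP/6-31G(d)//B3LYP-D3(BJ)/def2-SVP in the gas phase. Expressed as a shift, in electronic energy in the gas phase, the change from B3LYP-D3(BJ)/def2-SVP to B3LYP/6-31G(d)//B3LYP-D3(BJ)/def2-SVP raises the barrier, counted from the separated molecules, by 4.5 kcal/mol. The two sides then stand apart by a reaction energy of -93.6 kcal/mol between the separate, relaxed molecules of the two sides, in electronic energy at B3LYP/6-31G(d)//B3LYP-D3(BJ)/def2-SVP in the gas phase.

What does ωB97M-V/def2-TZVP give? The saddle point lies at a barrier that comes to 5.5 kcal/mol above the separated molecules, in electronic energy at ωB97M-V/def2-TZVP//B3LYP-D3(BJ)/def2-SVP in the gas phase. As a shift, in electronic energy in the gas phase, the change from B3LYP-D3(BJ)/def2-SVP to ωB97M-V/def2-TZVP//B3LYP-D3(BJ)/def2-SVP raises the barrier, counted from the separated molecules, by 3.2 kcal/mol. For the whole reaction, this level has a reaction energy of -99.5 kcal/mol between the separate, relaxed molecules of the two sides, in electronic energy at ωB97M-V/def2-TZVP//B3LYP-D3(BJ)/def2-SVP in the gas phase.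

The remaining level is PBE0-D3(BJ)/def2-SVP. Against the level of the optimisation, in electronic energy in the gas phase, the change from B3LYP-D3(BJ)/def2-SVP to PBE0-D3(BJ)/def2-SVP//B3LYP-D3(BJ)/def2-SVP moves the barrier, counted from the separated molecules, by 1.0 kcal/mol: the two values count as about the same. The reaction is assigned a reaction energy of -108.0 kcal/mol between the separate, relaxed molecules of the two sides, in electronic energy at PBE0-D3(BJ)/def2-SVP//B3LYP-D3(BJ)/def2-SVP in the gas phase. The step itself receives a barrier that comes to 1.3 kcal/mol above the separated molecules, in electronic energy at PBE0-D3(BJ)/def2-SVP//B3LYP-D3(BJ)/def2-SVP in the gas phase. The complex of the two partners offers a second starting point. From there the calculation has a barrier that comes to 4.9 kcal/mol above the complex of the two partners, in electronic energy at PBE0-D3(BJ)/def2-SVP//B3LYP-D3(BJ)/def2-SVP in the gas phase. One caution: in a basis of this size each partner borrows the other's basis functions once the two are close, which lowers the complex and the transition state by a few kcal/mol against the separated molecules (basis-set superposition).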